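`CC[C@H](C)[C:4](C[C@H]1C2=COC(C)=CC2=CC(=O)[C@]1(C)O)=[O:3].[RuH2:1]<-1<-2(<-[NH:5](CC[P]2(C)C)CC[P]1(C)C)<-[C-]#[O+]`

We begin with the organic partner, a ketone: C4 holds O3 and carries a secondary butyl group and a methylene that leads to a fused bicyclic ring system, and this ketone shares no bond with the metal. Here is the whole step on our board: `CC[C@H](C)[C:4](C[C@H]1C2=COC(C)=CC2=CC(=O)[C@]1(C)O)=[O:3].[RuH2:1]<-1<-2(<-[NH:5](CC[P]2(C)C)CC[P]1(C)C)<-[C-]#[O+]>>CC[C@H](C)[C@H:4](C[C@H]1C2=COC(C)=CC2=CC(=O)[C@]1(C)O)[O-:3].[RuH+:1]<-1<-2(<-[C-]#[O+])<-[P](CC[NH:5]1CC[P]2(C)C)(C)C`

What happens here is the shift of a hydride from a pincer complex of ruthenium to a carbonyl group, as far as the ion pair. At the start the two molecules make up a single complex. The source of the coordinates and energies is OrbMol v2, which is a neural network potential. At the start Ru1 carries carbon monoxide and an amine pincer with two dimethylphosphino arms. Ru1 also carries H1 and a further hydride, and N5 carries H5. By the drawing, C4-H1 forms while Ru1-H1 breaks.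

The forecaster was given the structures, the type of step, the method and a remark on the start, and no number. The forecaster judged that the hydrides on the metal pushed against each other, which left Ru1-H1 long and very hydridic, and that the electron-rich phosphine arms added to this while the single carbon monoxide only partly offset it. It reasoned that the hydride would therefore leave easily. It expected H5 to hold O3 by a hydrogen bond as negative charge built there, and it took this for the main stabilisation in the gas phase, where charge separation is otherwise costly. It pictured the product as a tight ion pair, with the alkoxide tethered to the cationic metal fragment by that hydrogen bond and perhaps by electrostatic contact with the open metal site. It reasoned that the hindrance around C4 and the lack of conjugation there would raise the barrier slightly, though the small methyl groups on phosphorus left room for approach. It expected a modest barrier and a mildly uphill step, as an alkoxide in a charge-separated pair was only partly repaid by the new carbon-hydrogen bond and the strong hydrogen bond. It judged that such a step put the saddle point near the middle or slightly late.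

Back at the board, we take the energies in turn. OrbMol v2 approximates ωB97M-V/def2-TZVPD, and a small network taught at that level on like steps corrected the electronic energies. Electronic energies include no zero-point energy, while a hydrogen moves in this step. The measure is gas-phase electronic energy, from the first minimum. We write down a climb of 9.3 kcal/mol to the saddle point. A single conformer and arrangement of the partners was followed, and a lower one may exist. The guess for the barrier, 9.0 kcal/mol, turned out 0.3 kcal/mol too low. The end lies 6.1 kcal/mol above the start, and we note 3.2 kcal/mol for the reverse step. The guess of 3.0 kcal/mol for the end minus the start proved 3.1 kcal/mol too low.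

Now we turn to the geometry. C4-H1 is 1.61 Å in the transition state, and for C4-H1 in the transition structure the forecast stood at 1.60 Å, 0.01 Å too short. Ru1-H1 reads 1.79 Å in the transition state, and for Ru1-H1 in the transition structure the forecast came to 1.84 Å, 0.05 Å too long. Ru1-N5 is 2.18 Å at the saddle, and the angle Ru1-H1-C4 measures 147° at the transition state. At the saddle point O3-C4 stands at 1.25 Å. O3···H5 is 1.81 Å at the saddle, and at the saddle point N5-H5 stands at 1.03 Å. The angle N5-H5-O3 measures 155° in the transition state. H5 stays on N5, and at the end it holds O3 in an ion pair, and its own move was not followed. At the end H1 still bridges to Ru1, a contact that is not drawn. No bond lengths are given for the start and the end, as too few were checked.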